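What happens when the isopropyl radical meets this substrate, and how high is the barrier?

Begin with the drawing: `C[C@@H]1[C@H](O)C(=O)[C@@]2([C:3](C(=O)O)=[CH2:1])O[C@]23CC(C)(C)C[C@H]13.C[CH:4]C>>C[C@@H]1[C@H](O)C(=O)[C@@]2([C:3](C(=O)O)[CH2:1][CH:4](C)C)O[C@]23CC(C)(C)C[C@H]13`. In the substrate, C1 is a methylene carbon double-bonded to C3. C3 carries the carboxylic acid group and is joined to a carbon of the three-membered ring that holds oxygen. That ring carbon also bears the ketone carbonyl. C4, the central carbon of the isopropyl radical, carries two methyl groups and the unpaired electron. One bond forms, C1-C4, and C1-C3 falls to a single bond. In the product, the unpaired electron sits on C3.

What happens here is an addition of a carbon radical at the methylene carbon of an alkene that bears a carbonyl group.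

From these structures one would expect a polar match. The forecaster reasoned that the isopropyl radical was electron-rich and the alkene electron-poor, and it expected this to lower the barrier. The forecaster judged C1 to be open to attack. The forecaster argued that contact between the partners would be partly lost at the transition state, and it expected that loss to add to the barrier. The forecaster reasoned that trading a pi bond for a sigma bond should release much energy, so the transition state should be early. It reasoned that this release and the polar match should stretch the forming C1-C4 bond there.

Now look at the transition state, which shows C1-C4 of length 2.33 Å at the transition state. The forecast of 2.33 Å for C1-C4 is exactly the calculated value.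

For the alkene bond, the reactant has C1-C3 of length 1.33 Å in the path's first minimum, the transition state has C1-C3 at 1.35 Å in the transition state and the product has C1-C3 measuring 1.49 Å at the path's product end. The new bond in the product shows C1-C4 of length 1.55 Å at the end of the path.

Next comes the energy question. Counting starts at the two partners' complex, in gas-phase electronic energy. Behind both geometries and energies stands OrbMol v2, which is a neural network potential.

For the height of this step, the calculation arrives at a barrier that comes to 3.9 kcal/mol. The blind forecast of 6.5 kcal/mol for the barrier lies 2.6 kcal/mol over the calculated value. A single conformer and arrangement of the partners was followed, and a lower one may exist.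

The step closes with a reaction energy of -27.8 kcal/mol from start to end of the path. The potential imitates ωB97M-V with def2-TZVPD.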